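Question: for the fragmentation `[H]/N=[C:6](/[CH:7]=[CH:5]\N)[C:2](C)(C)[CH3:3]>>C[C:2](C)=[CH2:3].N=[C:6]=[CH:7][CH2:5]N`, how high is the barrier, how long are the two bonds to the migrating hydrogen at the saddle point, and where does that saddle point lie between the two sides?

On seeing the structures, the forecaster pictured a single cyclic shift of six electrons around a ring made of H3, C3, C2, C6, C7 and C5. The forecaster reasoned that the two methyl groups on C2 should make the departing alkene well substituted, so that giving up C2-C6 would cost less. It reasoned that the amino group on C5 would make that carbon a willing acceptor of H3 (probably a mistake, as this donor stabilises the C7-C5 double bond and makes C7 the nucleophilic end), and that the imine nitrogen on C6 would stabilise the developing cumulated product. The forecaster argued that these helps should ease the shift against an all-carbon case. It thought, on the other side, that a carbon-carbon bond and a bond from an unactivated methyl carbon to hydrogen would both have to be given up in one step. The forecaster judged that the product side would lie above the reactant, and it concluded that the barrier should stay large in spite of the helping groups. The forecaster inferred that a step costing energy should have a late transition state. It expected H3 to sit a little closer to its new partner C5 than to C3.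

Now the structures themselves. The reactant is `[H]/N=[C:6](/[CH:7]=[CH:5]\N)[C:2](C)(C)[CH3:3]`, and the products are `[CH2:3]=[C:2](C)C` and `N=[C:6]=[CH:7][CH2:5]N`. Between the drawn pictures, C5-H3 forms, C3-H3 breaks and C2-C6 breaks. C2-C3 rises to a double bond, C6-C7 rises to a double bond, and C7-C5 drops to a single bond. The reacting atoms form a ring of six atoms at the saddle point.

What does the geometry of that ring look like? The calculation gives 1.40 Å for C5-H3 and 1.33 Å for C3-H3 and 2.43 Å for C2-C6 at the transition state. On the two bonds to the hydrogen: C5-H3 at the transition state, 1.40 Å, is longer than C3-H3, 1.33 Å. The forecast that H3 would sit a little closer to C5 than to C3 does not hold.

A word on terms comes next: by bond order is meant the Wiberg bond order in the IAO basis, by charge the IAO charge, at B3LYP-D3(BJ)/def2-SVP on the data set's geometries. On how far each bond to H3 has changed: C5-H3 has made 44% of its change in bond order at the transition state, and C3-H3 has made 48% of its change in bond order. For the carbon-carbon bond, C2-C6 has made 70% of its change in bond order. Over the set, the three forming and breaking bonds have made 54% of their change in bond order on average. The calculation also gives a synchronicity of 0.85 at the transition state.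

The energies need a convention: unless something else is named, an energy here is an electronic energy at B3LYP-D3/TZVP in the gas phase, and a barrier is counted from the reactant as the data set optimised it on its own. The energies are the RGD1 data set's own, at B3LYP-D3/TZVP; the set assigned the saddle point to this reaction with a trained classifier and reports no path followed from it at a DFT level; bond orders and charges are ours, at B3LYP-D3(BJ)/def2-SVP on the data set's geometries. The calculation gives a barrier in electronic energy at B3LYP-D3/TZVP in the gas phase (above the reactant as the data set optimised it on its own) that comes to 71.1 kcal/mol. Between the two sides it gives a 36.6 kcal/mol reaction energy in electronic energy at B3LYP-D3/TZVP in the gas phase (between the molecules of the two sides, each as the data set optimised it on its own). For the back reaction it gives a reverse barrier of 34.5 kcal/mol in electronic energy at B3LYP-D3/TZVP in the gas phase (above the separate products, each as the data set optimised it on its own).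

The verdicts are taken item by item. On the barrier: the blind forecast of 47.0 kcal/mol for the barrier in electronic energy at B3LYP-D3/TZVP in the gas phase (above the reactant as the data set optimised it on its own) was 24.1 kcal/mol too low. On the position of the saddle point: the blind forecast that the transition state would be late does not hold: this is a central transition state. On the forming bond: the blind forecast of 1.36 Å for C5-H3 at the transition state was 0.04 Å too short, which counts as a hit. On the breaking bond to hydrogen: the forecast of 1.38 Å for C3-H3 was 0.05 Å too long, which counts as a hit.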